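Read the bonds off the drawing in front of you, `CC(C)(C)[C+]([CH:7]=[CH2:8])/[CH:6]=[CH:2]/F>>CC(C)(C)C1=[CH:6][C@@H:2](F)[CH2:8][CH+:7]1`: C8-C2 forms, C8-C7 drops to a single bond, and C6-C2 drops to a single bond. Does any bond go altogether? Look again and you will find that none does, so this step makes one bond and rearranges the rest. What stands on the left? The central cationic carbon carries a tert-butyl group and two arms of two carbons each, one ending at C8, the other at C2, and C2 bears the fluorine. And on the right? The product is a five-membered ring. C6 is now double-bonded to the carbon with the tert-butyl group, C2 has become a stereocentre that keeps its fluorine, and the formal positive charge stands on C7.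

The step drawn here, read from left to right, is a 4 pi electrocyclic ring closure of a pentadienyl cation.

Now some questions for you. How high is the barrier of this closure? When someone quotes the barrier, which number do they mean, and how many numbers can one saddle point carry? What becomes of the figure when the same structures go to another level of theory? Fix one convention at the start: barriers are counted from the reactant at its lowest located minimum; unless something else is named they are given in electronic energy, in the gas phase, at ωB97M-V/def2-TZVP//B3LYP-D3(BJ)/def2-SVP. For this closure the calculation finds a barrier in electronic energy above the reactant at its lowest located minimum at ωB97M-V/def2-TZVP//B3LYP-D3(BJ)/def2-SVP in the gas phase that comes to 8.7 kcal/mol.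

Now keep the structures exactly where they are and change only the method that prices them. What do you get? On the geometries optimised at B3LYP-D3(BJ)/def2-SVP, the saddle point's and those of the minima on both sides, the barrier in electronic energy above the reactant at its lowest located minimum in the gas phase comes to 10.6 kcal/mol at B3LYP-D3(BJ)/def2-SVP, 9.3 kcal/mol at M06-2X/6-31G(d), 9.6 kcal/mol at M06-2X/def2-TZVP and 8.7 kcal/mol at ωB97M-V/def2-TZVP. Take one pair from that row: set against B3LYP-D3(BJ)/def2-SVP, M06-2X/6-31G(d)//B3LYP-D3(BJ)/def2-SVP lowers the barrier, counted from the reactant at its lowest located minimum, by 1.3 kcal/mol, both in electronic energy in the gas phase.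

Finally, where does the step lead? The step has a -4.6 kcal/mol reaction energy in electronic energy between the minima at the two ends of the path at B3LYP-D3(BJ)/def2-SVP in the gas phase. The closure shows a -8.7 kcal/mol reaction energy in electronic energy between the minima at the two ends of the path at ωB97M-V/def2-TZVP//B3LYP-D3(BJ)/def2-SVP in the gas phase.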